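`CC[C:4](=[O:5])/[CH:1]=[C:6](/C)[O:8][C:3](=O)c1c(F)c(F)c(F)c(F)c1F`

The question is what happens to the barrier of the aroyl shift from O8 to O5 when the ring on C3 is pentafluorophenyl in place of 4-chlorophenyl. The pentafluorophenyl member is `CC[C:4](=[O:5])/[CH:1]=[C:6](/C)[O:8][C:3](=O)c1c(F)c(F)c(F)c(F)c1F` and the 4-chlorophenyl member is `CC[C:4](=[O:5])/[CH:1]=[C:6](/C)[O:8][C:3](=O)c1ccc(Cl)cc1`. In both, C3 is the carbonyl carbon of the aroyl group and is bonded to O8. O8 sits on C6, which bears a methyl group and is double-bonded to C1. C1 is joined to C4, which carries an ethyl group and the ketone oxygen O5. O5-C3 forms and O8-C3 breaks in the same step. C4-C1 rises to a double bond, C6-O8 rises to a double bond, O5-C4 drops to a single bond and C1-C6 drops to a single bond. The two members differ in the ring alone, and that ring stands directly on C3, the atom that gains one bond and loses one.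

From the structures, the forecaster reasoned that C3 would take on tetrahedral character as it accepted electron density from O5. It expected a ring that pulls density out of C3 to make C3 a better acceptor. The forecaster judged that five fluorines would pull harder than one para chlorine. It also expected the ortho fluorines to twist the ring out of the carbonyl plane in the reactant, leaving less conjugation to lose at C3. The forecaster concluded that the pentafluorophenyl member would have the lower barrier. The forecaster guessed the size of the gap as well.

Unless something else is named, an energy here is an electronic energy at ωB97M-V/def2-TZVP on geometries from B3LYP-D3(BJ)/def2-SVP in the gas phase, and a barrier is counted from the reactant at its lowest located minimum. On the order of the two members, the blind forecast that the pentafluorophenyl member would have the lower barrier holds: the barrier in electronic energy above the reactant at its lowest located minimum at ωB97M-V/def2-TZVP//B3LYP-D3(BJ)/def2-SVP in the gas phase for the 4-chlorophenyl member, 16.2 kcal/mol, is higher than that for the pentafluorophenyl member, 13.8 kcal/mol. The blind forecast of 2.5 kcal/mol for the gap by which the pentafluorophenyl member would lie below the other, both barriers taken in electronic energy above the reactant at its lowest located minimum at ωB97M-V/def2-TZVP//B3LYP-D3(BJ)/def2-SVP in the gas phase, came out 0.1 kcal/mol too large, which counts as a hit. From one member to the other, the barrier in electronic energy above the reactant at its lowest located minimum at ωB97M-V/def2-TZVP//B3LYP-D3(BJ)/def2-SVP in the gas phase of the pentafluorophenyl member lies 2.4 kcal/mol below that of the 4-chlorophenyl member.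

Next come the transition states. The bond orders are of Wiberg's kind, in the IAO basis and the charges are IAO charges, at B3LYP-D3(BJ)/def2-SVP. The bonds to ask about at C3 are O5-C3 and O8-C3. At the transition state of the 4-chlorophenyl member, O5-C3 and O8-C3 are about equally far along. Across the pair, the two members are about the same in the share of its change in bond order that O5-C3 has made, the share of its change in bond order that O8-C3 has made, the charge on O5, the charge on O8 and the charge on C3, all at the transition state. On the position along the path, the transition state is central in both members. At the product end of the step, the reaction energy in electronic energy between the separate, relaxed molecules of the two sides at ωB97M-V/def2-TZVP//B3LYP-D3(BJ)/def2-SVP in the gas phase for the 4-chlorophenyl member, 0.4 kcal/mol, and that for the pentafluorophenyl member, 0.4 kcal/mol, are about the same. Finally, in the energies of the geometry optimisation's own method, the barrier in electronic energy above the reactant at its lowest located minimum at B3LYP-D3(BJ)/def2-SVP in the gas phase for the pentafluorophenyl member, 12.9 kcal/mol, is lower than that for the 4-chlorophenyl member, 15.4 kcal/mol.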